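`COC[C@@H:9](C)[OH:3].C1C[C:7](=[O:2])C1>>COC[C:9](C)=[O:3].C1C[CH:7]([OH:2])C1`

`C[C@H:9](c1ccoc1)[OH:3].C1C[C:7](=[O:2])C1>>C[C:9](c1ccoc1)=[O:3].C1C[CH:7]([OH:2])C1`

Each of the two reactions drawn here, read from left to right, is an uncatalysed transfer of two hydrogens from an alcohol to a carbonyl group.

Both the methoxymethyl member and the 3-furyl member start from the same ketone, cyclobutanone, whose four-membered ring carries one carbonyl group. In each member the carbonyl carbon of this ketone is C7 and its oxygen is O2, while the alcohol has its reacting carbon at C9, which bears a methyl group, the hydrogen H9 and the oxygen O3, and O3 bears the hydrogen H3. Two bonds form, H9-C7 and H3-O2, and two break, H9-C9 and O3-H3. C9-O3 rises to a double bond and C7-O2 drops to a single bond. The one group that is changed is the remaining substituent, which sits directly on C9, an atom that loses a bond. In the methoxymethyl member it is a methylene carbon joined to an ether oxygen that bears a methyl group. In the 3-furyl member it is a furan ring, joined to C9 through a ring carbon that has no bond to the ring oxygen. The products are cyclobutanol, with the former H9 on C7 and the former H3 on O2, and a ketone with its carbonyl group at C9: methoxyacetone from the methoxymethyl member, and from the 3-furyl member a methyl ketone that keeps the furan ring.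

The level and the medium stay the same throughout: B3LYP-D3(BJ)/def2-SVP, in the gas phase; the two barriers have the same kind of zero: the separated molecules; at 1.0 kcal/mol or less a gap counts as too close to call; both kinds of energy rest on the geometries computed at B3LYP-D3(BJ)/def2-SVP, and the harmonic frequencies are computed there too; for the free energies every molecule counts as an ideal gas at 1 atm and 298.15 K; from two separated molecules a barrier in free energy also counts the free motion that is lost when the two move as one at the saddle point, which the electronic energy leaves out.

For the methoxymethyl member the barrier in electronic energy is 20.7 kcal/mol, for the 3-furyl member it is 17.7 kcal/mol, a gap of 3.0 kcal/mol with the 3-furyl member as the lower.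

The barriers in free energy are 31.1 kcal/mol for the methoxymethyl member and 27.8 kcal/mol for the 3-furyl member, a gap of 3.3 kcal/mol with the 3-furyl member as the lower.

With the change of the kind of energy the methoxymethyl member's barrier moves by +10.4 kcal/mol and the 3-furyl member's by +10.1 kcal/mol; the gap between the two, counted as the 3-furyl member's barrier less the methoxymethyl member's, changes from -3.0 kcal/mol to -3.3 kcal/mol, by 0.3 kcal/mol.

For the 251 pairs counted in this class, which 227 reactions make up, a gap moves by 0.5 kcal/mol in the median where a barrier moves by 9.8 kcal/mol (sizes alone), and by 0.9 kcal/mol or less in eight pairs of ten; where the gap is called in electronic energy, in 135 pairs, the order holds in free energy in 109, turns in none and is too close to call in 26; this pair is one of those counted.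

As for a further pair of this class, the estimate of the gap in free energy is the gap in electronic energy, to within 0.9 kcal/mol in eight cases of ten; the barriers themselves move at least twice as far: 9.8 kcal/mol in the median against 0.5 kcal/mol; these numbers are on the change of the kind of energy alone, not on how true the harmonic treatment is.

Here the gap moves by 0.3 kcal/mol, which is within the allowance of 0.9 kcal/mol; the 3-furyl member has the lower barrier in electronic energy and in free energy alike: the order holds.

How often such an estimate holds was counted on some computed cases of the class; for further cases it may hold less often.

Outside that comparison, on the same geometries, the more reliable ωB97M-V/def2-TZVP gives electronic barriers of 29.7 kcal/mol for the methoxymethyl member and 26.9 kcal/mol for the 3-furyl member.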